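Look at the reactant `[H]/[N:7]=[C:8](\N)[O:9]/[CH:4]=C\C` and the product `C/C=[CH:4]/[NH:7][C:8](N)=[O:9]`, and put yourself in the seat of somebody who has only these two drawings. The forecaster thought at once of a shift of one carbon from oxygen to nitrogen. What do the drawings themselves say? In the reactant C4 is bonded to O9, and N7 is doubly bonded to C8. In the product C4 is bonded to N7, and O9 is doubly bonded to C8. C4-N7 forms and C4-O9 breaks. The four atoms C4, O9, C8 and N7 make up a ring of four at the saddle point.

How did the reasoning go from there? The forecaster reasoned that a migration through four centres should be intrinsically difficult. It reasoned that the migrating carbon would have to keep partial bonding to both heteroatoms in a geometry that could align its orbitals well with neither. The forecaster argued that no larger ring would be open here, since the carbon leaving oxygen was thought to be the very one arriving at nitrogen. The propenyl group was expected to give some help by carrying charge, and the forecaster pictured the amino group and the incipient carbonyl oxygen as supports for a polarised arrangement. On balance it expected the barrier of a thermally awkward shift.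

And the look of the transition state? The forecaster reasoned that the gain of a urea would pull the transition state toward the reactant. It also thought that shifts through four centres should have both partial bonds stretched to like lengths, so it guessed a central transition state. The forming bond to nitrogen was expected to be the longer of the two.

Now the calculation, geometry first. At the saddle point it gives lengths of 2.00 Å for C4-N7 and 1.92 Å for C4-O9 at the transition state. You will want bond orders too, and a word on what they are: by bond order is meant the Wiberg bond order in the IAO basis, by charge the IAO charge, at B3LYP-D3(BJ)/def2-SVP on the data set's geometries. The ring then shows a C4-N7 bond order of 0.46 at the transition state and a C4-O9 bond order of 0.46. On how far each has come: C4-N7 has made 45% of its change in bond order, and C4-O9 has made 52% of its change in bond order. The other two ring bonds come with a C8-O9 bond order of 1.31 and a C8-N7 bond order of 1.42. Where does the charge sit? The calculation finds C4 with a charge of 0.16 e, O9 with a charge of -0.47 e and N7 with a charge of -0.52 e.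

Next you need energies, and a convention for them: what follows is electronic energy at B3LYP-D3/TZVP in the gas phase wherever nothing else is named, with each barrier counted from the reactant as the data set optimised it on its own. The energies are the RGD1 data set's own, at B3LYP-D3/TZVP; the set assigned the saddle point to this reaction with a trained classifier and reports no path followed from it at a DFT level; bond orders and charges are ours, at B3LYP-D3(BJ)/def2-SVP on the data set's geometries. How high is the saddle point? The calculation gives a barrier in electronic energy at B3LYP-D3/TZVP in the gas phase (above the reactant as the data set optimised it on its own) that comes to 75.3 kcal/mol. Between the two sides it gives a -23.7 kcal/mol reaction energy in electronic energy at B3LYP-D3/TZVP in the gas phase (between the molecules of the two sides, each as the data set optimised it on its own). For the way back you find a reverse barrier of 99.0 kcal/mol in electronic energy at B3LYP-D3/TZVP in the gas phase (above the product as the data set optimised it on its own).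

Now go through the items one by one. On the new bond: the blind forecast of 2.02 Å for C4-N7 at the transition state is 0.02 Å longer than the calculated value and counts as a hit. On the bond to oxygen: the forecast of 1.95 Å for C4-O9 is 0.03 Å longer than the calculated value and counts as a hit. On the position of the saddle point: the blind forecast that the transition state would be central holds: the transition state is central. On the barrier: the blind forecast of 44.0 kcal/mol for the barrier in electronic energy at B3LYP-D3/TZVP in the gas phase (above the reactant as the data set optimised it on its own) lies 31.3 kcal/mol under the calculated value.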